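Read the structures before any number: `CC[S-:6].CC(C)C[S@@+:1](C)[CH3:2]>>CC[S:6][CH3:2].CC(C)C[S:1]C`. S1 bears a formal positive charge and three carbon groups: C2, which is a methyl group, a second methyl group and an isobutyl group. S6 bears a formal negative charge and an ethyl group. C2 is the carbon that passes from S1 to S6. The step drawn here, read from left to right, is a bimolecular nucleophilic substitution at an onium salt by an anion. S6-C2 forms and C2-S1 breaks.

The barrier of this step can be quoted as several numbers. What has to be known before one of them means anything? Which kind of energy is it? From which starting point is it counted? And how far do the answers move it?

The convention comes first: here the level is ωB97M-V/def2-TZVP//B3LYP-D3(BJ)/ma-def2-SVP (with p functions on hydrogen) in a conductor-like polarizable continuum model of acetonitrile, energies are told in electronic energy and a barrier is measured from the separated molecules, save where something else is named; the geometries were optimised in that medium too. On those terms, the calculation gives a barrier of 13.4 kcal/mol above the separated molecules, in electronic energy at ωB97M-V/def2-TZVP//B3LYP-D3(BJ)/ma-def2-SVP (with p functions on hydrogen) in a conductor-like polarizable continuum model of acetonitrile.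

Is a bare electronic energy the quantity wanted? Take the kinds of energy one at a time. With the zero-point energy included, the figure stands at a barrier of 12.7 kcal/mol above the separated molecules, in electronic energy with zero-point energy at ωB97M-V/def2-TZVP//B3LYP-D3(BJ)/ma-def2-SVP (with p functions on hydrogen) in a conductor-like polarizable continuum model of acetonitrile. Enthalpy brings a barrier of 13.3 kcal/mol above the separated molecules, in enthalpy at ωB97M-V/def2-TZVP//B3LYP-D3(BJ)/ma-def2-SVP (with p functions on hydrogen) in a conductor-like polarizable continuum model of acetonitrile.

What about free energy? The free energy of activation is the difference in free energy between the saddle point and the state from which the count starts. In its plain harmonic form, the calculation has a barrier of 22.1 kcal/mol above the separated molecules, in free energy (harmonic, 1 atm) at ωB97M-V/def2-TZVP//B3LYP-D3(BJ)/ma-def2-SVP (with p functions on hydrogen) in a conductor-like polarizable continuum model of acetonitrile. The low modes get a treatment of their own, and the figure becomes a barrier of 24.0 kcal/mol above the separated molecules, in free energy (low modes after Grimme, 1 atm) at ωB97M-V/def2-TZVP//B3LYP-D3(BJ)/ma-def2-SVP (with p functions on hydrogen) in a conductor-like polarizable continuum model of acetonitrile.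

Which standard state is meant? With harmonic modes and the other standard state, the figure is a barrier of 20.2 kcal/mol above the separated molecules, in free energy (harmonic, 1 M) at ωB97M-V/def2-TZVP//B3LYP-D3(BJ)/ma-def2-SVP (with p functions on hydrogen) in a conductor-like polarizable continuum model of acetonitrile. With the low modes treated again, it is a barrier of 22.1 kcal/mol above the separated molecules, in free energy (low modes after Grimme, 1 M) at ωB97M-V/def2-TZVP//B3LYP-D3(BJ)/ma-def2-SVP (with p functions on hydrogen) in a conductor-like polarizable continuum model of acetonitrile.

One question remains open: counted from what? Every figure so far starts from the separated molecules. The two partners also form a complex, and that minimum is a starting point of its own. Counted from there, the saddle point stands at a barrier of 20.9 kcal/mol above the complex of the two partners, in electronic energy at ωB97M-V/def2-TZVP//B3LYP-D3(BJ)/ma-def2-SVP (with p functions on hydrogen) in a conductor-like polarizable continuum model of acetonitrile. For free energy, the complex gives a barrier of 21.0 kcal/mol above the complex of the two partners, in free energy (harmonic, 1 M) at ωB97M-V/def2-TZVP//B3LYP-D3(BJ)/ma-def2-SVP (with p functions on hydrogen) in a conductor-like polarizable continuum model of acetonitrile.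

How far apart do the two starting points lie? Counted from the complex of the two partners the barrier in electronic energy at B3LYP-D3(BJ)/ma-def2-SVP (with p functions on hydrogen) in a conductor-like polarizable continuum model of acetonitrile is 6.4 kcal/mol higher than counted from the separated molecules. One caution: in a basis of this size each partner borrows the other's basis functions once the two are close, which lowers the complex and the transition state by a few kcal/mol against the separated molecules (basis-set superposition).

Where does the step lead? The step shows a reaction energy that comes to -25.9 kcal/mol between the minima at the two ends of the path, in electronic energy at B3LYP-D3(BJ)/ma-def2-SVP (with p functions on hydrogen) in a conductor-like polarizable continuum model of acetonitrile. The path has a reaction energy that comes to -26.8 kcal/mol between the minima at the two ends of the path, in electronic energy at ωB97M-V/def2-TZVP//B3LYP-D3(BJ)/ma-def2-SVP (with p functions on hydrogen) in a conductor-like polarizable continuum model of acetonitrile.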